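Question: how does the step `CC(C)O[C@@H]1C[C@@H:5]2[CH:8]=[N:2][C@H:3]1[N:6]=[N:4]2>>CC(C)O[C@@H]1C[CH:5]=[CH:8][N:2]=[CH:3]1.[N:4]#[N:6]` run from its reactant to its products, and how high is the barrier on the way?

C3 carries N2, N6 and the ring carbon that bears the isopropoxy group. C5 carries N4, C8 and a ring methylene group. N4 and N6 are joined by a double bond and bridge C3 and C5. C8 and N2 are also joined by a double bond, and they form a second bridge between the same two carbons. The step drawn here, read from left to right, is a retro-Diels-Alder loss of dinitrogen from the bicyclic adduct of an azine and an alkene. Two bonds break, C5-N4 and N6-C3. N4-N6 rises to a triple bond, C5-C8 and C3-N2 each rise to a double bond, and N2-C8 drops to a single bond. The ring that remains in `CC(C)O[C@H]1C=NC=CC1` has six members, and `N#N` leaves.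

The forecaster reasoned that dinitrogen would leave as an exceptionally stable small molecule. The step should therefore be strongly exothermic and its transition state should be early, close to the reactant. C3 stands between two nitrogens. The forecaster argued that the lone pair on N2 would donate into the vacancy developing at C3 as N6-C3 lengthened, a mistaken premise, since this imine lone pair lies in the plane of its bridge and is poorly aligned with the breaking bond. C5 should offer no such lone pair, so on that premise N6-C3 should stretch first and C5-N4 should follow. It expected a single concerted passage with no intermediate.

For the numbers, the level is B3LYP-D3(BJ)/def2-SVP in the gas phase, the energies are given in electronic energy and a barrier is counted from the minimum at the reactant end of the path, unless something else is named. Bond orders are Wiberg bond orders in the IAO basis and charges are IAO charges.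

Where does the transition state lie? 27% of the stretch of the path in which the bonds change lies before the transition state. The blind forecast that the transition state would be early holds: judged by how far the bond changes have come at the transition state, 39% on average (under 40% early, over 60% late), the transition state is early; the per cent of the stretch says where it lies on the way, which is another measure.

How high is the saddle point? The calculation puts the climb at an 11.3 kcal/mol barrier at ωB97M-V/def2-TZVP//B3LYP-D3(BJ)/def2-SVP in the gas phase, in electronic energy, above the minimum at the reactant end of the path. The path itself has an 8.0 kcal/mol barrier at B3LYP-D3(BJ)/def2-SVP in the gas phase, in electronic energy, above the minimum at the reactant end of the path. The blind forecast of 22.0 kcal/mol for the barrier in electronic energy above the minimum at the reactant end of the path at B3LYP-D3(BJ)/def2-SVP in the gas phase proved 14.0 kcal/mol too high.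

Turning to C5-N4 and N6-C3 along the path, at 52% of the stretch of the path in which the bonds change, the electronic energy at B3LYP-D3(BJ)/def2-SVP in the gas phase is 0.1 kcal/mol above the minimum at the reactant end of the path, with C5-N4 at 2.14 Å (bond order 0.23), N6-C3 at 2.03 Å (0.27). Again C5-N4 and N6-C3 are the bonds to look at: at 99% of that stretch the energy is -19.8 kcal/mol, with C5-N4 at 2.62 Å (bond order 0.04), N6-C3 at 2.45 Å (0.06). The path goes on beyond the point at 99% of that stretch: the energy there is still 10.7 kcal/mol above the minimum at the product end of the path. The step as a whole has a reaction energy of -30.5 kcal/mol at B3LYP-D3(BJ)/def2-SVP in the gas phase, in electronic energy, between the minima at the two ends of the path. The blind forecast that the path would run in one stage holds: the path runs in one stage. As for the sequence of the two cleavages, the forecast that N6-C3 would change before C5-N4 along the path has the numbers leaning against it: they put C5-N4 ahead, though not by enough on every measure for a firm call.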